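In `[CH3:7][OH:8]`, methanol, the carbon C7 carries three hydrogens, one of them named H7, and the hydroxyl oxygen O8, which bears H8. In `CC(C)(c1ccccc1F)[CH:4]=[O:9]`, an aldehyde, the carbonyl carbon C4 carries one hydrogen and is doubly bonded to O9; its remaining neighbour is a quaternary carbon that bears two methyl groups and an ortho-fluorophenyl ring. The step as drawn is `[CH3:7][OH:8].CC(C)(c1ccccc1F)[CH:4]=[O:9]>>[CH2:7]=[O:8].CC(C)(c1ccccc1F)[CH2:4][OH:9]`. The step drawn here, read from left to right, is an uncatalysed transfer of two hydrogens from an alcohol to a carbonyl group.

Methanol is the alcohol of the step, and the two hydrogens it gives up sit on neighbouring atoms: H7 on the carbon C7 and H8 on the oxygen O8. The aldehyde takes them up across its carbonyl group. H7 passes from carbon to carbon: the H7-C7 bond breaks and the H7-C4 bond forms. H8 passes from oxygen to oxygen: the O8-H8 bond breaks and the H8-O9 bond forms. The C7-O8 bond rises to a double bond, and the C4-O9 bond drops to a single bond. Neither molecule carries a formal charge. The quaternary carbon next to C4 bears no hydrogen, and its two methyl groups and its ring are untouched on both sides of the arrow. The fluorine stands on the ring carbon adjacent to the one bonded to the quaternary carbon. The products are `[CH2:7]=[O:8]`, formaldehyde, in which C7 bears two hydrogens and O8 is bonded to C7 alone, and `CC(C)(c1ccccc1F)[CH2:4][OH:9]`, a primary alcohol, in which C4 bears two hydrogens, the former H7 among them, and O9 bears the former H8.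

Both barriers are electronic energies in the gas phase, counted from the separated molecules, on geometries from B3LYP-D3(BJ)/def2-SVP. This step's barrier is 22.0 kcal/mol at B3LYP-D3(BJ)/def2-SVP and 27.5 kcal/mol at B3LYP-D3(BJ)/def2-TZVP: it moves by +5.5 kcal/mol. Among the 51 steps of its class computed alike the median move is +5.4 kcal/mol; between +4.7 kcal/mol and +6.1 kcal/mol lie eight of ten: this step lies inside that span. In eight of ten or more of these steps the class's median, added to the barrier at B3LYP-D3(BJ)/def2-SVP, gave the barrier at B3LYP-D3(BJ)/def2-TZVP to within 0.7 kcal/mol: on a next step of the class computed alike allow for that much. For this step the sum is 27.4 kcal/mol and the barrier at B3LYP-D3(BJ)/def2-TZVP 27.5 kcal/mol: 0.1 kcal/mol apart, within the allowance; without the median added the miss is 5.5 kcal/mol; this step is itself among the 51 steps counted.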